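Which bonds have to be made and broken, and between which labelled atoms, in `C/N=[C:3](O)/[C:7](=[CH:9]/C)[NH2:4]>>C/N=[C:3](\O)[CH:9](C)[C-:7]=[NH2+:4]`? Sorted by what happens to the bonds, this step stands with steps that start from one molecule, from a public data set, recomputed at one level, in which likewise a carbon-carbon bond forms, a carbon-carbon bond breaks, a carbon-nitrogen single bond becomes a double bond and a carbon-carbon double bond becomes a single bond. The class takes in which changing bonds share an atom and leaves out all else in a structure; in size the members go up to 10 non-hydrogen atoms.

C3-C9 has to form and C3-C7 has to break, two bonds that share C3. C7-N4 rises to a double bond and C7-C9 drops to a single bond, and these two share C7. The reactant is an open-chain molecule of eight non-hydrogen atoms. C7 carries the amino group of N4 and stands in a double bond to C9, which bears one hydrogen and a methyl group. C3 is attached to C7 by a single bond and carries a hydroxyl group and a double bond to a nitrogen with a methyl group of its own. At the saddle point C3, C7 and C9 form a ring of three atoms, and N4 lies outside it. In the product C9 is a saturated carbon whose neighbours are its hydrogen, its methyl group, C3 and C7. C7 now has two neighbours, C9 and N4, and bears a formal negative charge, while N4 bears two hydrogens and a formal positive charge. The two formal charges cancel, and the product is neutral overall.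

The two barriers are taken from the minimum at the reactant end of the path; one level serves throughout, B3LYP-D3(BJ)/def2-SVP in the gas phase, for geometries and harmonic frequencies too; in this class one molecule passes through the saddle point. No vibration is ever at rest; what all of them keep at absolute zero is the zero-point energy, and its change enters the barrier. A correction of -1.8 kcal/mol leads from this step's barrier of 66.3 kcal/mol in electronic energy to 64.5 kcal/mol with zero-point energy. 110 steps of the class are counted: their median correction is -2.0 kcal/mol, and four of five run from -2.6 kcal/mol to -1.6 kcal/mol; this step's correction lies inside that range. A margin of 0.6 kcal/mol around the electronic barrier less 2.0 kcal/mol took in at least four in five of these steps: keep it for a further step. Applied here the rule yields 64.3 kcal/mol, the calculation 64.5 kcal/mol; that leaves 0.2 kcal/mol, which is inside the margin.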